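`C[Si](C)(C)[C:2](=[CH2:9])[CH2:1][O:8][C:7]#[N:4]>>C[Si](C)(C)[C:2]([CH2:9][N:4]=[C:7]=[O:8])=[CH2:1]`

`CC(=O)[C:2](=[CH2:9])[CH2:1][O:8][C:7]#[N:4]>>CC(=O)[C:2]([CH2:9][N:4]=[C:7]=[O:8])=[CH2:1]`

Taken from left to right as drawn, each of the two reactions is a [3,3]-sigmatropic rearrangement of an allylic cyanate or thiocyanate to an isocyanate or isothiocyanate.

The trimethylsilyl member and the acetyl member share one frame of reacting atoms. On the left-hand side, C2 carries a double bond to the terminal methylene carbon C9 and a single bond to the methylene carbon C1, and C1 bears the cyanate group, in which O8 is bonded to C1 and C7, and C7 is joined to N4 by a triple bond. On the right-hand side of each reaction stands an isocyanate: its group of N4, C7 and O8 is attached through N4 to C9, and C1 is the terminal methylene carbon. The new bond is N4-C9, and the bond that is lost is O8-C1. C2-C9 drops to a single bond, C1-C2 rises to a double bond, and C7-O8 rises to a double bond. N4-C7, triple on the left-hand side, is double on the right-hand side. The one group changed is the substituent on C2: the trimethylsilyl member has a trimethylsilyl group there, bonded through silicon, and the acetyl member has an acetyl group, bonded through its carbonyl carbon. On both sides of each reaction this group stands on C2, an atom whose bonds to C1 and C9 change.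

Both reaction energies are defined alike: the difference between the reactant and the product, each at its lowest located minimum, with the left-hand side subtracted; lower means further towards the negative; at 1.0 kcal/mol or less apart, two reaction energies are too close to call; gas phase and electronic energy are common to the four reaction energies; at neither level is a structure relaxed again: reactants and products stand as optimised at B3LYP-D3(BJ)/def2-SVP. The reaction energies at B3LYP-D3(BJ)/def2-SVP are -30.0 kcal/mol (the trimethylsilyl member) and -32.2 kcal/mol (the acetyl member): a difference of 2.2 kcal/mol, and the acetyl member lies lower. At B3LYP-D3(BJ)/def2-TZVP the reaction energy of the trimethylsilyl member is -28.0 kcal/mol and that of the acetyl member -30.2 kcal/mol: the acetyl member is lower in reaction energy by 2.2 kcal/mol. The acetyl member's reaction energy less the trimethylsilyl member's equals the energy of an exchange on paper, in which the acetyl member's reaction runs forwards and the trimethylsilyl member's backwards. As the level changes, the trimethylsilyl member's reaction energy shifts by +2.0 kcal/mol, the acetyl member's by +2.0 kcal/mol; the difference is -2.2 kcal/mol both times: unchanged to the tenth. Within the class (212 counted pairs from 155 reactions), 0.4 kcal/mol is the median size of a difference's change, 2.3 kcal/mol that of a reaction energy's shift; in eight pairs out of ten the change is 0.8 kcal/mol or less; a lower member is named at B3LYP-D3(BJ)/def2-SVP in 153 pairs; at B3LYP-D3(BJ)/def2-TZVP that member stays lower in 146, gives way in none, and the call is too close in 7; this pair was itself counted for the class. Given a further pair from this class, the difference at B3LYP-D3(BJ)/def2-SVP serves as the estimate at B3LYP-D3(BJ)/def2-TZVP, to within 0.8 kcal/mol eight times out of ten; in 146 of the 153 ranked pairs the lower member stays the same; one reaction energy alone shifts by 2.3 kcal/mol in the median, at least double the 0.4 kcal/mol of a difference; the accuracy of either level is not what these counts test. In this pair the difference is the same to the tenth at both settings, within the rule's 0.8 kcal/mol; and the acetyl member keeps the lower reaction energy from B3LYP-D3(BJ)/def2-SVP to B3LYP-D3(BJ)/def2-TZVP.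

How often such an estimate holds was counted on some computed cases of the class; for further cases it may hold less often.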